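Which bonds have to be made and broken in `COC[C:8]1=[CH:1][CH:9]=[CH:3][C@:6]1(C)[C:5](=O)OC>>COC[C@@:8]1([C:5](=O)OC)[CH:1]=[CH:9][CH:3]=[C:6]1C`, and what sits around them?

The bond C5-C8 has to form, and the bond C5-C6 has to break. The step drawn here, read from left to right, is a [1,5]-sigmatropic shift of an acyl group around a cyclopentadiene ring.

Let us read the reactant `COC[C:8]1=[CH:1][CH:9]=[CH:3][C@:6]1(C)[C:5](=O)OC` atom by atom. Its ring has five carbons: going round it you meet C8, C1, C9, C3 and C6, with C6 joined back to C8. Two double bonds are drawn in that ring, C8-C1 and C9-C3, and the single bond C1-C9 links them. The remaining ring atom, C6, carries no double bond and no hydrogen. Its four neighbours are C3, C8, a methyl group and C5, and C6 is a stereocentre as drawn. C5 is the carbonyl carbon of a methyl ester: it bears a carbonyl oxygen and a methoxy oxygen, and its one link to the ring is C5-C6. C8 bears a methoxymethyl side chain, attached through the methylene carbon, and has no hydrogen. C1, C9 and C3 each bear one hydrogen. C8 and C6 are neighbours in the ring, and these are the two atoms between which C5 changes its attachment.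

Now take the other bonds of the ring. C8-C1 drops to a single bond and C1-C9 rises to a double bond. C9-C3 drops to a single bond and C6-C3 rises to a double bond. Neither the methyl group nor the methoxymethyl chain changes a bond of its own, and the ester group keeps both of its oxygens.

In the product `COC[C@@:8]1([C:5](=O)OC)[CH:1]=[CH:9][CH:3]=[C:6]1C`, the new bond C5-C8 puts the ester group on C8 beside the methoxymethyl chain. C8 is now the saturated ring carbon and the stereocentre, and C6 bears the methyl group and a double bond to C3.

B3LYP-D3(BJ)/def2-SVP for energies, geometries and harmonic frequencies alike, an ideal gas at 298.15 K and 1 atm; in this class one molecule passes through the saddle point, and barriers count from the reactant at its lowest located minimum. From electronic to Gibbs free energy a barrier adds three changes: zero-point energy, thermal enthalpy, and entropy times minus the temperature. The barrier goes from 29.4 kcal/mol in electronic energy to 27.7 kcal/mol in free energy: by -1.7 kcal/mol. One molecule keeps its translation and nearly all its rotation: the entropy term alone comes to -0.1 kcal/mol. Four in five of 145 counted reactions of the class show a correction from -1.4 kcal/mol to +0.1 kcal/mol, median -0.6 kcal/mol; here it lies under that range. What to try on a further reaction of the class: take off 0.6 kcal/mol, allow a margin of 0.8 kcal/mol; at least four cases in five stayed inside that. For this reaction the median correction gives 28.8 kcal/mol, the computed barrier 27.7 kcal/mol: a gap of 1.1 kcal/mol, outside the margin.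

How often such an estimate holds was counted on some computed cases of the class; for further cases it may hold less often.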